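In the reaction drawn as `C([CH:2]=[CH2:4])N(C(=O)c1ccc2ccccc2c1O)c1[c:6]c(ccc1Cl)N1C(c2c(C1=O)ccc(c2)C(=O)O)=O>>O=C1N(C(c2cc(ccc21)C(O)=O)=O)c1[c:6]2c(c(Cl)cc1)N(C[C@H:2]2[CH2:4])C(=O)c1c(c2c(cccc2)cc1)O`, the reactant's C6 is an aryl carbon carrying the unpaired electron. Its two ring neighbours each bear a nitrogen: one is the imide nitrogen, the other the amide nitrogen. That amide nitrogen carries the allyl group and a carbonyl joined to a hydroxylated naphthalene. A chlorine stands on the next ring carbon beyond the one bearing the amide nitrogen. Within the allyl group, a methylene links the amide nitrogen to C2, the inner alkene carbon, and C4 is the terminal alkene carbon. A carboxylic acid sits on the benzene ring of the imide unit.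

The change drawn is a closure of a five-membered ring by an aryl radical at an allyl group.

One bond forms, C2-C6, and no bond breaks as drawn. C4-C2 becomes single, and in the product the unpaired electron stands on C4, the methylene attached to C2. Three questions are open. How far apart are C2 and C6 in the transition state? How much has the alkene unit lengthened there? How large is the barrier, and what is the energy of the step overall?

The alkene unit comes with C4-C2 of length 1.32 Å at the reactant end of the path. The forming bond shows a C2-C6 distance of 2.32 Å in the transition state, beside C4-C2 of length 1.34 Å in the transition structure. The new ring bond then appears as a C2-C6 distance of 1.52 Å at the product end, beside C4-C2 measuring 1.48 Å at the product end.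

For the energies, the measure is gas-phase electronic energy, from the starting minimum. A neural network potential named OrbMol v2 provided energies and geometries. The calculation places the step at a 3.6 kcal/mol barrier. Overall, this step carries a -34.6 kcal/mol reaction energy, between the minima at either end. The path began from one starting conformer. The potential imitates ωB97M-V in def2-TZVPD.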